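On the board we have `CC(=O)[C:5]1=[CH:1][C@H:8](c2ccccc2)[N:2]=[N:6][CH2:4]1>>CC(=O)[C:5](/[CH:1]=[CH:8]/c1ccccc1)=[CH2:4].[N:2]#[N:6]`. C8 carries the phenyl group and one hydrogen. C4 is a plain methylene, C5 carries the acetyl group, and C1 bears one hydrogen and links C5 to C8. The ring has six atoms. N2 and N6 share a double bond, and so do C1 and C5. Reading across the arrow, C8-N2 and C4-N6 break, and the two nitrogens leave as dinitrogen. C1-C5 drops to a single bond, while C8-C1 and C5-C4 each rise to a double bond.

The step drawn here, read from left to right, is a retro-Diels-Alder loss of dinitrogen from a 3,6-dihydropyridazine to a diene.

What can we anticipate from the structures alone? The forecaster pictured both carbon-nitrogen bonds stretching together. The forecaster expected the phenyl group and the enone to ease the climb through conjugation. The forecaster reasoned that dinitrogen would be an excellent leaving fragment. The forecaster argued that stretching two sigma bonds would still cost energy before the triple bond could repay it. For the overall step, the forecaster reasoned that turning the weak azo double bond into the very strong triple bond would drive the reaction, and that the diene's new conjugation with the phenyl and carbonyl groups would add to it.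

To set our terms, the level is ωB97M-V/def2-TZVP//B3LYP-D3(BJ)/def2-SVP in the gas phase and the energies are given in electronic energy, unless something else is named; a barrier is counted from the reactant at its lowest located minimum. The calculation finds an 8.1 kcal/mol barrier in electronic energy above the reactant at its lowest located minimum at ωB97M-V/def2-TZVP//B3LYP-D3(BJ)/def2-SVP in the gas phase. On the height of the climb, the blind forecast of 27.0 kcal/mol for the barrier in electronic energy above the reactant at its lowest located minimum at ωB97M-V/def2-TZVP//B3LYP-D3(BJ)/def2-SVP in the gas phase was 18.9 kcal/mol too high.

Now we walk through the kinds of energy for this same saddle point. Next on the board stands a 6.4 kcal/mol barrier in electronic energy with zero-point energy above the reactant at its lowest located minimum at ωB97M-V/def2-TZVP//B3LYP-D3(BJ)/def2-SVP in the gas phase. The enthalpy of activation is the enthalpy of the saddle point minus that of the reactant, both with their thermal energy counted in. For that quantity we write a 6.5 kcal/mol barrier in enthalpy above the reactant at its lowest located minimum at ωB97M-V/def2-TZVP//B3LYP-D3(BJ)/def2-SVP in the gas phase. Free energy comes next, with a 6.4 kcal/mol barrier in free energy (harmonic, 1 atm) above the reactant at its lowest located minimum at ωB97M-V/def2-TZVP//B3LYP-D3(BJ)/def2-SVP in the gas phase. The low modes get their own treatment in a 6.3 kcal/mol barrier in free energy (low modes after Grimme, 1 atm) above the reactant at its lowest located minimum at ωB97M-V/def2-TZVP//B3LYP-D3(BJ)/def2-SVP in the gas phase. The standard state is our final switch, and the harmonic count there gives a 6.4 kcal/mol barrier in free energy (harmonic, 1 M) above the reactant at its lowest located minimum at ωB97M-V/def2-TZVP//B3LYP-D3(BJ)/def2-SVP in the gas phase. With the low modes treated as before, we write a 6.3 kcal/mol barrier in free energy (low modes after Grimme, 1 M) above the reactant at its lowest located minimum at ωB97M-V/def2-TZVP//B3LYP-D3(BJ)/def2-SVP in the gas phase.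

Where does the count begin? The path has a minimum of its own at its start, and that zero yields an 8.7 kcal/mol barrier in electronic energy above the minimum at the reactant end of the path at ωB97M-V/def2-TZVP//B3LYP-D3(BJ)/def2-SVP in the gas phase.

Where does the step lead? The path delivers a reaction energy of -39.4 kcal/mol in electronic energy between the minima at the two ends of the path at ωB97M-V/def2-TZVP//B3LYP-D3(BJ)/def2-SVP in the gas phase. The same two ends carry a reaction energy of -37.1 kcal/mol in electronic energy between the minima at the two ends of the path at B3LYP-D3(BJ)/def2-SVP in the gas phase. The calculation also holds a reaction energy of -37.7 kcal/mol in electronic energy between the separate, relaxed molecules of the two sides at ωB97M-V/def2-TZVP//B3LYP-D3(BJ)/def2-SVP in the gas phase. The blind forecast of -38.0 kcal/mol for the reaction energy in electronic energy between the separate, relaxed molecules of the two sides at ωB97M-V/def2-TZVP//B3LYP-D3(BJ)/def2-SVP in the gas phase was 0.3 kcal/mol too low, which counts as a hit.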